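`C[C:9](=O)[O:6]/[C:5](C)=[N:2]/c1ccc(Cl)cc1`

Look first at what sits around the reacting atoms. C9 is a carbonyl carbon: it carries a methyl group and its own doubly bonded oxygen, and its third bond runs to O6. O6 links on to C5, which carries a methyl group of its own and a double bond to N2. And N2? Beyond C5, it carries a para-chlorophenyl group. With those groups in mind, you can read the step with its labels: `C[C:9](=O)[O:6]/[C:5](C)=[N:2]/c1ccc(Cl)cc1>>C[C:9](=O)[N:2](c1ccc(Cl)cc1)[C:5](C)=[O:6]`. The step drawn here, read from left to right, is a Mumm rearrangement.

What is the molecule on the left? It is an open chain in which an acetyl group hangs on O6, and O6 in turn hangs on the carbon of a carbon-nitrogen double bond. How many molecules take part? Only one: count the atoms on both sides and you find the same set, so one molecule goes in and one comes out.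

Which bonds change? You have four to follow, among the atoms N2, C5, O6 and C9. N2-C9 forms and O6-C9 breaks, so C9 and its acetyl group leave O6 and end up on N2. C5-O6 rises to a double bond, and C5-N2 drops to a single bond. The methyl groups, the oxygen on C9 and the chlorophenyl ring keep all their bonds.

What do you have on the right? An imide: N2 now bears the para-chlorophenyl group and two acetyl groups, one through C5 and one through C9, and O6 is now the carbonyl oxygen of C5.

The geometries come from B3LYP-D3(BJ)/def2-SVP; the barriers, electronic energies in the gas phase, count from the reactant at its lowest located minimum. This step's barrier is 18.7 kcal/mol at B3LYP/def2-SVP and 17.8 kcal/mol at B3LYP-D3(BJ)/def2-SVP: it moves by -0.9 kcal/mol. Among the 96 steps of its class computed alike the median move is -0.9 kcal/mol; between -1.9 kcal/mol and +0.3 kcal/mol lie eight of ten: this step lies inside that span. A next step of this class computed alike: its barrier at B3LYP/def2-SVP plus the class's median, give or take 1.2 kcal/mol, is what to expect at B3LYP-D3(BJ)/def2-SVP: it held in eight of ten or more of these steps. On this step itself 18.7 kcal/mol with the median added gives 17.8 kcal/mol, 0.0 kcal/mol from the 17.8 kcal/mol at B3LYP-D3(BJ)/def2-SVP: within that allowance; taken as it is, the barrier at B3LYP/def2-SVP misses that at B3LYP-D3(BJ)/def2-SVP by 0.9 kcal/mol; this step is one of the 96 steps counted.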